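`C=[C:6]([O:2]C)[CH:8]=[C:4](N)N`

The ring in which the bonds change has four atoms at the saddle point, O2, C4, C8 and C6, in the step `C=[C:6]([O:2]C)[CH:8]=[C:4](N)N>>C=[C:6]=[CH:8][C:4](N)(N)[O:2]C`. A carbon-oxygen bond forms, a carbon-oxygen bond breaks, a carbon-carbon single bond becomes a double bond and a carbon-carbon double bond becomes a single bond: this step and the other members of its class, steps that start from one molecule, taken from two public data sets and computed anew, share this pattern of bonds. The class takes in which changing bonds share an atom and leaves out all else in a structure; in size the members go up to 10 non-hydrogen atoms. The reactant, `C=[C:6]([CH:8]=[C:4](N)N)[O:2]C`, is an open chain of four carbons with two double bonds. At one end of the chain stands a methylene group, double-bonded to C6. C6 carries a methoxy group through O2, and a single bond joins it to C8. C8 bears one hydrogen and stands between C6 and C4. C4, at the other end of the chain, is double-bonded to C8 and bears two amino groups. Neither C4 nor C6 carries a hydrogen, and these two carbons, both neighbours of C8, are not bonded to each other. Neither the reactant nor the product contains a ring as drawn. O2 is the atom shared by the two carbon-oxygen bonds that change: C6-O2 breaks and C4-O2 forms. C8 is the atom shared by the two carbon-carbon bonds that change: C4-C8 drops to a single bond and C6-C8 rises to a double bond. The product, `C=[C:6]=[CH:8][C:4](N)(N)[O:2]C`, is an allene: C6 now has two double bonds, one to the methylene carbon and one to C8. C4 now bears the methoxy group beside its two amino groups, four single bonds in all. Measured from the minimum at the reactant end of the path, the two barriers share one level, B3LYP-D3(BJ)/def2-SVP, which also gave geometries and harmonic frequencies; the gas counts as ideal, 1 atm, 298.15 K; in this class one molecule passes through the saddle point. Zero-point energy, thermal enthalpy and entropy all change on the way up; the first two changes, and minus the temperature times the third, make the electronic barrier a free energy of activation. This step has an electronic barrier of 63.3 kcal/mol; in free energy it stands at 59.9 kcal/mol: a correction of -3.4 kcal/mol. In the 284 steps counted for this class the median correction is -2.2 kcal/mol, four in five from -3.3 kcal/mol to -0.7 kcal/mol; this step's correction lies under that range. A margin of 1.5 kcal/mol around the electronic barrier less 2.2 kcal/mol took in at least four in five of these steps: keep it for a further step. Checked on this step itself: 61.1 kcal/mol from the rule, 59.9 kcal/mol from the calculation, a distance of 1.2 kcal/mol, inside the margin; the margin is the greater distance from the median to an end of the range, so a step past the end nearer the median may still fall inside it.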